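`C[C:4]1(C)[S:9][CH:1]=[CH:3][CH:5]=[C:8]1c1ccncc1`

Two methyl groups sit on C4, and a pyridine ring, bound through the carbon opposite its nitrogen, sits on the neighbouring C8, in the step `C[C:4]1(C)[S:9][CH:1]=[CH:3][CH:5]=[C:8]1c1ccncc1>>C[C:4](C)=[C:8](c1ccncc1)/[CH:5]=[CH:3]\[CH:1]=[S:9]`. The step drawn here, read from left to right, is a six-electron ring opening of a 2H-thiopyran, in which the bond from sulfur to the saturated ring carbon breaks, to an open-chain thiocarbonyl compound with a cis middle double bond. The reactant `C[C:4]1(C)[S:9][CH:1]=[CH:3][CH:5]=[C:8]1c1ccncc1` is a six-membered ring of one sulfur atom and five carbon atoms. Its ring double bonds are C3-C1 and C8-C5, and S9 is bonded to C1 and to C4. C1, C3 and C5 each carry one hydrogen, whereas C4 and C8 carry none. The product `C[C:4](C)=[C:8](/[CH:5]=[CH:3]\[CH:1]=[S:9])c1ccncc1` is a chain running from S9 through C1, C3, C5 and C8 to C4. Along this chain, three double bonds alternate with two single bonds. S9 is a terminal atom bound to C1 alone, and C1 keeps its hydrogen as the thiocarbonyl carbon. S9-C4 breaks, and no pair of atoms acquires a bond absent from the reactant. S9-C1 rises to a double bond, C4-C8 rises to a double bond, and C5-C3 rises to a double bond, while C3-C1 drops to a single bond and C8-C5 drops to a single bond. The two levels differ in how the energy is computed, not in the structures: the geometries are those of B3LYP-D3(BJ)/def2-SVP; the comparison is of electronic energies in the gas phase; each reaction energy is taken between the reactant and the product, each at its lowest located minimum. At M06-2X/def2-TZVP this step's reaction energy is 17.9 kcal/mol; at ωB97M-V/def2-TZVP it is 19.4 kcal/mol, a shift of +1.5 kcal/mol. In this class, with 290 steps counted, shifts run from +0.8 kcal/mol to +1.7 kcal/mol in eight cases of ten, with a median of +1.4 kcal/mol; this step, one of those counted, lies inside that span. For a further step of this class, the estimate of the reaction energy at ωB97M-V/def2-TZVP is the value at M06-2X/def2-TZVP plus 1.4 kcal/mol, with a margin of 0.6 kcal/mol (how far that span reaches from its median); the margin is on the shift between the two levels alone, not on how accurate either level is. On this step: 17.9 kcal/mol plus 1.4 kcal/mol gives 19.3 kcal/mol; at ωB97M-V/def2-TZVP the calculation gives 19.4 kcal/mol; the two values lie 0.1 kcal/mol apart, inside the margin.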